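As drawn in `CC1(C)C[C@H:2]2[CH:3]=[CH:6][C@@H:9]1[C:4](=O)[O:1]2>>O=[C:4]=[O:1].CC1(C)C[CH:2]=[CH:3][CH:6]=[CH:9]1`, the bridgehead C9 carries the carbonyl carbon C4 and stands next to a ring carbon with two methyl groups, while the bridgehead C2 carries the ester oxygen O1 and stands next to a ring methylene. The step drawn here, read from left to right, is a retro-Diels-Alder loss of carbon dioxide from the bicyclic adduct of a 2-pyrone and an alkene. On the left stands one molecule, `CC1(C)C[C@H:2]2[CH:3]=[CH:6][C@@H:9]1[C:4](=O)[O:1]2`, a bicyclic lactone. C2 and C9 each bear one hydrogen, and three bridges join them: the C3-C6 double bond, the ester link of C4 and O1, and the pair of carbons just named, the methylene bonded to the dimethyl carbon. On the right stand two molecules: carbon dioxide, `O=[C:4]=[O:1]`, and a cyclohexadiene with two methyl groups on one ring carbon, `CC1(C)[CH:9]=[CH:6][CH:3]=[CH:2]C1`. Two bonds break: C9-C4 and C2-O1. No new bond joins atoms that were apart on the left; what is new on the product side are second bonds between atoms already joined. C9-C6 rises to a double bond, C3-C2 rises to a double bond, and O1-C4 rises to a double bond. C6-C3 drops to a single bond. C4 ends up bonded to oxygen alone, with a double bond to each of its two oxygens. The two levels differ in how the energy is computed, not in the structures: the geometries are those of B3LYP-D3(BJ)/def2-SVP; a reaction energy is the difference between the separate, relaxed molecules of the two sides; the comparison is of electronic energies in the gas phase. The reaction energy of this step is -3.0 kcal/mol at B3LYP-D3(BJ)/def2-SVP, -9.2 kcal/mol at B3LYP-D3(BJ)/def2-TZVP, a shift of -6.2 kcal/mol. For this class (384 counted steps), the shift has its median at -6.7 kcal/mol; -7.5 kcal/mol to -6.2 kcal/mol holds eight of ten; among those counted, this step lies at the upper end of that span. On a further step of the class, the class's rule gives that step's reaction energy at B3LYP-D3(BJ)/def2-TZVP as the one at B3LYP-D3(BJ)/def2-SVP less 6.7 kcal/mol; 0.8 kcal/mol is the margin (how far that span reaches from its median); it is the shift's spread that the margin measures: how near either level comes to the true value is another matter. Worked on this step, -3.0 kcal/mol less 6.7 kcal/mol makes -9.7 kcal/mol, against -9.2 kcal/mol at B3LYP-D3(BJ)/def2-TZVP; the difference, 0.5 kcal/mol, is inside the margin.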